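`Cl[C:7]#[N+:3][O-:4].CC(C)OC(=O)[CH:2]=[CH2:9]`

The bonds to be made and broken, with C7-C2 and O4-C9 as the two to be made, stand in the labelled reaction `Cl[C:7]#[N+:3][O-:4].CC(C)OC(=O)[CH:2]=[CH2:9]>>CC(C)OC(=O)[C@H:2]1[C:7](Cl)=[N:3][O:4][CH2:9]1`. The drawing shows no bond broken outright: what gives way is bond order. C7-N3 is a triple bond in the reactant and a double bond in the product, and C2-C9 drops to a single bond. One partner, `[O-:4][N+:3]#[C:7]Cl`, is a nitrile oxide: a chain of four atoms running from chlorine through C7 and N3 to O4, with a formal positive charge on N3 and a formal negative charge on O4. The other partner, `[CH2:9]=[CH:2]C(=O)OC(C)C`, is an isopropyl ester of acrylic acid, in which C2 carries the ester group and one hydrogen, and C9 is a methylene end. Following the atoms through leads to the product, `CC(C)OC(=O)[C@@H:2]1[CH2:9][O:4][N:3]=[C:7]1Cl`. C7 has two neighbours in the nitrile oxide, chlorine and N3, and takes C2 as a third. O4 has N3 as its one neighbour and takes C9 as a second. C2 and C9 each gain a fourth neighbour, C7 and O4 respectively. The labels fix the orientation: the carbon bearing the ester group bonds to the carbon of the nitrile oxide, and the methylene end bonds to its oxygen. The product has a ring of five atoms, C2, C7, N3, O4 and C9, with the chlorine still on C7. The O4-N3 bond is drawn as a single bond on both sides, and the formal charges on N3 and O4 are gone from the product. C2 becomes a stereocentre, with its hydrogen, the ester group, C7 and C9 around it, and the product is drawn as one configuration. Both new bonds, C7-C2 and O4-C9, belong to the same step. The transition state of that step has the reacting atoms in a ring of five atoms, and in it the ester carbonyl group is s-cis to the reacting C2-C9 double bond.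

No structure was relaxed in a solvent: each number there rests on single points at the gas-phase geometries and is set against the gas phase; energies are electronic, at B3LYP-D3(BJ)/def2-SVP, the barrier counted from the complex of the two partners; 0.5 kcal/mol or less counts as about the same. The calculation gives a barrier of 8.6 kcal/mol in the gas phase. For acetonitrile, the conductor-like model raises the barrier by 0.7 kcal/mol; SMD raises it by 0.2 kcal/mol: the second counts as about the same as in the gas phase. For toluene, the conductor-like model raises the barrier by 0.4 kcal/mol; SMD raises it by 0.2 kcal/mol: both count as about the same as in the gas phase. In the conductor-like model the barrier comes out about the same in acetonitrile and in toluene: 0.3 kcal/mol apart. By charge is meant the IAO charge. The labelled atoms are, as drawn, C7, N3 and O4 of the nitrile oxide and C2 and C9 of the ester, and at them C7-C2 and O4-C9 form, C2-C9 drops to a single bond, and C7-N3 passes from a triple bond to a double bond. The labelled atoms bear 0.22 e less charge, whatever its sign, at the transition state than at the reactant end of the path. Take 100 steps computed alike whose labelled atoms bear over 0.10 e less charge, signs aside, at the transition state: acetonitrile in the conductor-like model lowers the barrier in 31 of them, leaves it about the same in 35 and raises it in 34; this step is among the 34 with the higher barrier; in SMD acetonitrile leaves this step's barrier about the same.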